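What the forecaster could see: the structures, the list of bonds that change, the level, the medium and the question. What it could not see: any number of the calculation.

The step as drawn is `C[N:8](O)[CH2:2][CH:9](C)[N:1](C)C>>C[N:8](O)[CH:9](C)[CH2:2][N:1](C)C`. Read the reactant off the labels. C2 is a methylene carbon holding N8, and N8 also carries a methyl group and a hydroxy group. C9, the neighbouring carbon, holds a methyl group, one hydrogen and N1, the nitrogen of a dimethylamino group. In the product the two nitrogens have changed carbons: N8 stands on C9 and N1 stands on C2. C2-N8 breaks and C9-N1 breaks; C9-N8 forms and C2-N1 forms. The reacting atoms C2, C9, N1 and N8 make a ring of four atoms at the transition state.

The forecaster reasoned that both nitrogens would migrate across the carbon-carbon bond in one concerted event. It argued that orbital topology would disfavour such a double shift. The forecaster pictured each nitrogen straddling both carbons. The forecaster expected a barrier above those of ordinary substitutions and sigmatropic shifts because no pi system would hold the migrating groups. It reasoned that N8 would lean toward an anionic leaving group and that N1 would lean toward a cationic bridging amine. That polarization should lower the barrier only somewhat. The forecaster reasoned that the methyl on C9 would help that carbon bear positive character and that C9-N1 would stretch a little beyond C2-N8. It assumed that reactant and product would be close in stability. The forecaster concluded that the transition state would be central, with both breaking bonds clearly stretched.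

For the height of this step, energies are given in electronic energy at M06-2X/def2-TZVP//B3LYP-D3(BJ)/def2-SVP in the gas phase, unless something else is named, and a barrier is counted from the minimum at the reactant end of the path. On the geometries optimised at B3LYP-D3(BJ)/def2-SVP, the saddle point's and those of the minima on both sides, the barrier in electronic energy above the minimum at the reactant end of the path in the gas phase comes to 93.5 kcal/mol at B3LYP-D3(BJ)/def2-SVP, 90.5 kcal/mol at ωB97M-V/def2-TZVP and 89.6 kcal/mol at M06-2X/def2-TZVP. The blind forecast of 52.0 kcal/mol for the barrier in electronic energy above the minimum at the reactant end of the path at M06-2X/def2-TZVP//B3LYP-D3(BJ)/def2-SVP in the gas phase came out 37.6 kcal/mol too low. The step also carries a -2.8 kcal/mol reaction energy in electronic energy between the minima at the two ends of the path at M06-2X/def2-TZVP//B3LYP-D3(BJ)/def2-SVP in the gas phase.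

Now the geometry. The optimised structures have C9-N1 measuring 1.47 Å at the reactant end of the path and C9-N1 measuring 1.55 Å at the transition state. The forecast of 2.10 Å for C9-N1 came out 0.55 Å too long. The other breaking bond comes in at C2-N8 measuring 1.45 Å at the reactant end of the path and C2-N8 measuring 2.54 Å at the transition state. The forecast of 2.03 Å for C2-N8 came out 0.51 Å too short. Turning to the forming bonds, the transition state shows C9-N8 measuring 2.59 Å and C2-N1 measuring 1.56 Å. The product end of the path has C9-N8 measuring 1.47 Å at the product end of the path and C2-N1 measuring 1.46 Å.

Next, the electrons. The bond orders are of Wiberg's kind, in the IAO basis and the charges are IAO charges, at B3LYP-D3(BJ)/def2-SVP. At N1 the saddle region holds C2-N1 with a bond order of 0.78 at the transition state and C9-N1 with a bond order of 0.80. At N8 it holds C9-N8 with a bond order of 0.05 and C2-N8 with a bond order of 0.09. The nitrogen charges run from -0.06 e on N8 at the reactant end of the path to -0.53 e on N8 at the transition state, and from -0.25 e on N1 at the reactant end of the path to -0.02 e on N1 at the transition state. The carbons go from 0.01 e on C9 at the reactant end of the path to 0.04 e on C9 at the transition state, and from -0.13 e on C2 at the reactant end of the path to -0.11 e on C2 at the transition state.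

How far has each bond come? C2-N8 has covered 92% of the way to its product bond order, and C9-N1 has covered 19% of the way to its product bond order. C2-N1 has covered 77% of the way to its product bond order, and C9-N8 has covered 4% of the way to its product bond order. At the transition state, C2-N8 is further along than C9-N1. For the step as a whole there is a synchronicity of 0.49 at the transition state, and the four forming and breaking bonds have made 48% of their change in bond order on average at the transition state. The blind forecast that the transition state would be central holds: the transition state is central.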